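`[Au+:7]<-1(<-[C:1](#[C:5]1C)c1ccnc(C(C)(C(=[O:3])Nc2ccc(cc2)OC)C)c1[NH2:6])<-[P:4](C(C)(C)C)(C(C)(C)C)c1c(-c2ccccc2)cccc1`

The phosphine on Au7, the pyridine ring and the amide arm with its methoxyphenyl group stand unchanged on both sides of this step. A student asks one thing about the rest: how far has N6 come toward C5 at the saddle point? Here is the step: `[Au+:7]<-1(<-[C:1](#[C:5]1C)c1ccnc(C(C)(C(=[O:3])Nc2ccc(cc2)OC)C)c1[NH2:6])<-[P:4](C(C)(C)C)(C(C)(C)C)c1c(-c2ccccc2)cccc1>>[Au:7](<-[P:4](c1ccccc1-c1ccccc1)(C(C)(C)C)C(C)(C)C)[C:1]1=[C:5]([NH2+:6]c2c(C(C)(C)C(Nc3ccc(OC)cc3)=[O:3])nccc21)C`. An arrow in the drawing marks a ligand atom that lends electrons to the metal, and neighbouring carbons with arrows are held side-on as one unit. The alkyne C1-C5 sits on Au7 at the start, joined to the pyridine ring at C1 and to a methyl group at C5. The ligands of Au7 at the start include a biphenylyl di-tert-butylphosphine. The step is the attack of an ortho heteroatom on an aryl alkyne bound to gold. The amine N6 stands on the ring carbon next to the one that bears C1, and at the end N6 and C5 belong to a new ring of five atoms, with Au7 on C1. By the drawing, C5-N6 forms while Au7-C5 breaks. Geometries and energies were computed with a neural network potential, OrbMol v2. The system is a cation with one charge, computed without a counterion.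

The forecaster was given the structures, the type of step, the method and a remark on the start, but no number. The forecaster took the gold to hold C1 and C5 side-on, with the phosphine firmly opposite, a strong donor that tempered the alkyne yet left C5 open to attack. It judged N6 a weak nucleophile, its electrons drawn into an electron-poor pyridine ring, and it saw that the amine had to twist out of that conjugation while the alkyne bent hard to form the tight ring. From this it expected a moderate barrier rather than a very small one. The amide arm beside N6, it reasoned, pressed the amine toward the alkyne, and O3 could accept a hydrogen bond from H6 as charge built up. For the overall energy it weighed a new carbon-nitrogen bond and a strong gold-vinyl bond against charge parked on an acidic ammonium nitrogen, found these roughly cancelling, and settled on a step a little uphill. Given that balance, it placed the saddle point fairly late.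

Now for what the calculation found. OrbMol v2 approximates ωB97M-V/def2-TZVPD, and a small network taught at that level on like steps corrected its electronic energies. Zero-point energy is left out of the electronic energies. Barriers are counted from the starting form, as gas-phase electronic energy, save where noted. This step carries a barrier that comes to 12.8 kcal/mol in electronic energy. One initial conformer underlies the barrier. On the barrier in electronic energy the forecaster offered 15.0 kcal/mol, which is 2.2 kcal/mol too high. The step also has a free energy barrier of 13.2 kcal/mol at 298 K and one atmosphere (low modes treated after Grimme). The correction enters the electronic energy only, and the thermal terms are the potential's own. Turn next to the two ends of the profile. The second minimum sits 15.0 kcal/mol below the first in electronic energy, and the free energy of the step at 298 K comes to -12.0 kcal/mol. The profile also holds a barrier of 27.8 kcal/mol in electronic energy for the way back. On end minus start in electronic energy the forecaster offered 1.0 kcal/mol, which is 16.0 kcal/mol too high.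

Now the student's question, answered in distances. C5-N6 is 2.33 Å in the transition state and 1.49 Å at the end. The guess for C5-N6 in the transition state, 2.05 Å, ended up 0.28 Å too short. On the gold side, Au7-C5 is 2.29 Å at the start, 2.67 Å in the transition structure and 3.06 Å at the end. The forecast of 2.68 Å for Au7-C5 in the transition state was 0.01 Å too long. Au7-C1 comes to 2.12 Å at the saddle, against 2.31 Å at the start and 2.06 Å at the end, and at the start the angle Au7-C1-C5 is 74°, at the transition state 102°, at the end 128°. C1-C5 measures 1.25 Å at the saddle, against 1.22 Å at the start and 1.34 Å at the end. The angle P4-Au7-C1 passes from 174° in the transition state to 178° at the end. Last comes the amide arm, where at the start H6···O3 is 1.9 Å, at the saddle point 1.9 Å, at the end 1.7 Å.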